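The diene `Cl/[CH:4]=[CH:8]/[CH:7]=[CH2:1]` has a chlorine on C4 at one end and a methylene carbon, C1, at the other, with C8 and C7 between them. In the alkene `O=C/[CH:6]=[CH:5]/C(F)(F)F`, the aldehyde group sits on C6 and the trifluoromethyl group on C5, the two carbons of the double bond.

Which bonds can form? Two new bonds close a ring of six reacting atoms, with the diene s-cis on every path. The ortho paths form C1-C5 and C4-C6. The meta paths form C1-C6 and C4-C5. In both cases C7-C8 rises to a double bond, and C1-C7, C4-C8 and C5-C6 drop to single bonds. Each closure goes by an endo and an exo path, and the four products are endo meta `O=C[C@H]1CC=C[C@@H](Cl)[C@@H]1C(F)(F)F`, exo meta `O=C[C@H]1CC=C[C@H](Cl)[C@@H]1C(F)(F)F`, exo ortho `O=C[C@H]1[C@H](Cl)C=CC[C@@H]1C(F)(F)F` and endo ortho `O=C[C@@H]1[C@H](Cl)C=CC[C@H]1C(F)(F)F`.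

What should the structures favour? The forecaster reasoned that the chlorine would enlarge the frontier coefficient at C1. The forecaster reasoned that the aldehyde would make C5 the most electrophilic site. The forecaster expected that C1 with C5 and C4 with C6 would be the best orbital match. The forecaster judged that closing C4 onto the carbon with the trifluoromethyl group would be a further penalty for the meta paths. The forecaster expected that both ortho paths would have barriers below both meta paths. The forecaster thought that the endo arrangement would gain from the carbonyl lying over the diene. The forecaster expected that endo would lie below exo within each closure, by a gap smaller than the gap between closures.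

What follows is electronic energy at ωB97M-V/def2-TZVP on geometries from B3LYP-D3(BJ)/def2-SVP in the gas phase wherever nothing else is named, with each barrier counted from the separated molecules. The blind forecast that the barriers would rise in the order the endo ortho path, the exo ortho path, the endo meta path and the exo meta path holds as far as the calculation tells them apart: in rising order of the barrier in electronic energy above the separated molecules at ωB97M-V/def2-TZVP//B3LYP-D3(BJ)/def2-SVP in the gas phase: the endo ortho path, 13.3 kcal/mol, and the exo ortho path, 14.0 kcal/mol, about the same; the endo meta path, 16.3 kcal/mol, and the exo meta path, 16.8 kcal/mol, about the same.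

What do the new bonds look like at each transition state? Bond orders are Wiberg bond orders in the IAO basis, at B3LYP-D3(BJ)/def2-SVP.

Start with the endo meta path and its pair of new bonds. C1-C6 at the transition state of the endo meta path, 2.31 Å, is longer than C4-C5, 2.21 Å. C1-C6 stands at 29% of its change in bond order at the transition state of the endo meta path, and C4-C5 stands at 37% of its change in bond order.

The exo meta path has the same pair to form. C4-C5 at the transition state of the exo meta path, 2.13 Å, is shorter than C1-C6, 2.38 Å. C1-C6 stands at 30% of its change in bond order at the transition state of the exo meta path, and C4-C5 stands at 42% of its change in bond order.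

The exo ortho path joins the carbons the other way round. C1-C5 at the transition state of the exo ortho path, 2.07 Å, is shorter than C4-C6, 2.55 Å. C1-C5 stands at 44% of its change in bond order at the transition state of the exo ortho path, and C4-C6 stands at 22% of its change in bond order. At the transition state of the exo ortho path, C1-C5 is further along than C4-C6.

The endo ortho path forms those same two bonds. C4-C6 at the transition state of the endo ortho path, 2.51 Å, is longer than C1-C5, 2.10 Å. C1-C5 stands at 44% of its change in bond order at the transition state of the endo ortho path, and C4-C6 stands at 20% of its change in bond order. C1-C5 is further along than C4-C6 at the transition state of the endo ortho path.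

Where do these saddle points stand on their paths? The transition state is early in all four paths.

How do the barriers compare, pair by pair? Within the ortho closure, the barrier in electronic energy above the separated molecules at ωB97M-V/def2-TZVP//B3LYP-D3(BJ)/def2-SVP in the gas phase of the exo ortho path and that of the endo ortho path lie 0.7 kcal/mol apart, which counts as about the same. The endo ortho path and the exo ortho path lie too close to name a winner. Across the closures, the barrier in electronic energy above the separated molecules at ωB97M-V/def2-TZVP//B3LYP-D3(BJ)/def2-SVP in the gas phase of the endo meta path lies 3.0 kcal/mol above that of the endo ortho path. For the remaining path, the barrier in electronic energy above the separated molecules at ωB97M-V/def2-TZVP//B3LYP-D3(BJ)/def2-SVP in the gas phase of the exo meta path lies 3.5 kcal/mol above that of the endo ortho path.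

Now the products at the far side of each path. In rising order of the reaction energy in electronic energy between the separate, relaxed molecules of the two sides at ωB97M-V/def2-TZVP//B3LYP-D3(BJ)/def2-SVP in the gas phase: the endo ortho path, -48.2 kcal/mol, and the exo ortho path, -48.0 kcal/mol, about the same; the exo meta path, -46.6 kcal/mol, and the endo meta path, -46.3 kcal/mol, about the same.

Does the reaction energy go along with the barrier here?

Among the four paths, in every pair that differs in both, the lower barrier in electronic energy above the separated molecules at ωB97M-V/def2-TZVP//B3LYP-D3(BJ)/def2-SVP in the gas phase goes with the lower reaction energy between the separate, relaxed molecules of the two sides.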